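Which bonds change in the step `COC(=O)[C:5]1=[C:4](c2cccnc2)[C@@H:3]2O[C@H:6]1[CH:2]=[CH:7]2>>COC(=O)[c:5]1[c:4](-c2cccnc2)[cH:3]o[cH:6]1.[CH:7]#[CH:2]`, and where does this step stand in its class? Two bonds have to be broken, C3-C7 and C6-C2, and each bond to be made is a further bond between atoms already joined in the reactant.

The step drawn here, read from left to right, is a retro-Diels-Alder loss of an alkyne from a 7-oxanorbornadiene to a furan.

The reactant is a bicyclic molecule with six ring carbons and one ring oxygen. C3 and C6 are its two bridgehead carbons, each carrying one hydrogen and each bonded to the bridging oxygen. Three bridges run between them: the oxygen, the two-carbon unit C4 and C5, joined by a double bond, and the two-carbon unit C2 and C7, also joined by a double bond. C4 bears a pyridine ring, attached through a ring carbon two bonds from the nitrogen. C5 bears a methyl ester group, attached through its carbonyl carbon. C2 and C7 each bear one hydrogen.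

The product side holds two separate molecules. The furan `COC(=O)[c:5]1[cH:6]o[cH:3][c:4]1-c1cccnc1` is a five-membered ring made of the oxygen, C3, C4, C5 and C6. The second molecule is acetylene, `[CH:7]#[CH:2]`, made of C2 and C7 with their hydrogens. As drawn in the furan, C3-C4 rises to a double bond, C5-C6 rises to a double bond, and C4-C5 drops to a single bond. C2-C7 is the triple bond of acetylene.

Reaction energies are differences between the separate, relaxed molecules of the two sides; the geometries come from B3LYP-D3(BJ)/def2-SVP and stay the same at both levels; all energies are electronic energies in the gas phase. This step's reaction energy reads 13.7 kcal/mol at B3LYP/def2-SVP and 19.7 kcal/mol at B3LYP-D3(BJ)/def2-SVP; that is a shift of +6.0 kcal/mol. Within the class, over 242 counted steps, shifts run from +5.5 kcal/mol to +10.2 kcal/mol in eight cases of ten, with a median of +7.0 kcal/mol; this step, one of those counted, lies inside that span. Given a further step of the class, the estimate of the reaction energy at B3LYP-D3(BJ)/def2-SVP is the value at B3LYP/def2-SVP plus 7.0 kcal/mol, usually to within 3.2 kcal/mol, as far as that span reaches from the median; that margin is on the change of level alone. For this step the rule yields 13.7 kcal/mol plus 7.0 kcal/mol, that is 20.7 kcal/mol; the calculation at B3LYP-D3(BJ)/def2-SVP has 19.7 kcal/mol; the two values lie 1.0 kcal/mol apart, inside the margin.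

How often such an estimate holds was counted on some computed cases of the class; for further cases it may hold less often.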